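In `CC(C)C[CH2:4][C:5][O:6]C>>CC(C)C/[CH:4]=[CH:5]/[O:6]C`, H4-C5 forms. H4-C4 breaks. The step drawn here, read from left to right, is a 1,2-shift of hydrogen in a singlet carbene. The reactant `C[O:6][C:5][CH2:4]CC(C)C` is a neutral open chain of seven carbon atoms and one oxygen atom, with no ring anywhere. Its reacting centre is C5, the carbene carbon. As drawn, C5 has two neighbours, C4 and O6, and bears no hydrogen. O6 carries a methyl group, and the two make up the methoxy group on C5. C4 is a methylene carbon: it bears two hydrogens, H4 and a second one that stays in place, and it is bonded to C5 and to an isobutyl chain. Along that chain comes a further methylene carbon, then a branching carbon with one hydrogen and two methyl groups. No bond in the chain changes in the drawn reaction. H4 starts on C4 and ends on C5, its neighbouring carbon. In the same step, C4-C5 rises to a double bond. O6-C5 is drawn as a single bond on both sides. Reactant and product are isomers: no atom joins or leaves. What is new in the product `C[O:6]/[CH:5]=[CH:4]/CC(C)C` is the H4-C5 bond and the C4-C5 double bond. C5 now bears the former H4 and the methoxy group, and C4 bears its remaining hydrogen and the isobutyl chain. As drawn, the methoxy group and the isobutyl chain stand on opposite sides of the double bond. Electronic energies in the gas phase, barriers from the reactant at its lowest located minimum; both levels on geometries from B3LYP-D3(BJ)/def2-SVP. Between B3LYP-D3(BJ)/def2-SVP and ωB97M-V/def2-TZVP this step's barrier moves by +1.0 kcal/mol: from 20.0 kcal/mol to 21.0 kcal/mol. Eight of ten of the 117 steps of its class computed alike show a move between -0.7 kcal/mol and +2.2 kcal/mol, with a median of +0.8 kcal/mol: this step lies inside that span. The barrier at B3LYP-D3(BJ)/def2-SVP with the class's median added came within 1.5 kcal/mol of the barrier at ωB97M-V/def2-TZVP in eight of ten or more of these steps: allow for as much on a next step of the class. On this step itself 20.0 kcal/mol with the median added gives 20.8 kcal/mol, 0.2 kcal/mol from the 21.0 kcal/mol at ωB97M-V/def2-TZVP: within that allowance; without the median added the miss is 1.0 kcal/mol; this step is one of the 117 steps counted.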